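In the reaction as drawn, `CC1(C)C[C@@:8]2(C)[N:7]=[N:2][C@@H:3]1[N:4]=[N:9]2>>CC1(C)C[C:8](C)=[N:7][N:2]=[CH:3]1.[N:4]#[N:9]`, the bridgehead C8 bears a methyl group and a methylene neighbour, and the bridgehead C3 bears a hydrogen and a ring carbon that carries two methyl groups.

As drawn, from left to right, this step is a retro-Diels-Alder loss of dinitrogen from the bicyclic adduct of an azine and an alkene.

What is the molecule on the left? It is a bicycle with three bridges of two atoms each between C8 and C3. One bridge is N7 and N2, joined by a double bond; a second is N4 and N9, also joined by a double bond; the third is the pair of carbons named above. Any two of the bridges close a ring of six atoms.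

What stands on the right? There are two molecules: dinitrogen, `[N:4]#[N:9]`, built from N4 and N9, and `CC1=NN=CC(C)(C)C1`, a single ring of six atoms.

Which bonds are gone? Two bonds break: C8-N9 and N4-C3.

Which bonds are new? No bond joins two atoms that stand apart on the left. C8-N7 rises to a double bond, and C3-N2 rises to a double bond. N2-N7 drops to a single bond. N9-N4, double on the left, is a triple bond on the right.

What becomes of the bridgeheads? C8 and C3 carry stereo marks on the left and none on the right.

Each reaction energy is taken between the separate, relaxed molecules of the two sides; the energies are electronic, in the gas phase; the geometries come from B3LYP-D3(BJ)/def2-SVP and stay the same at both levels.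

At M06-2X/def2-TZVP this step's reaction energy is -38.0 kcal/mol; at ωB97M-V/def2-TZVP it is -36.0 kcal/mol: a shift of +2.0 kcal/mol.

In this class, with 538 steps counted, the median shift is +2.1 kcal/mol, with eight of ten between +1.8 kcal/mol and +2.5 kcal/mol; among those counted, this step lies inside that span.

With a further step of this class in hand, its reaction energy at M06-2X/def2-TZVP plus 2.1 kcal/mol stands for the one at ωB97M-V/def2-TZVP; 0.4 kcal/mol is the margin (how far that span reaches from its median); it is the shift's spread that the margin measures: how near either level comes to the true value is another matter.

Applied to this step, the rule turns -38.0 kcal/mol into -35.9 kcal/mol (plus 2.1 kcal/mol), where ωB97M-V/def2-TZVP gives -36.0 kcal/mol, a gap of 0.1 kcal/mol, inside the margin.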